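A forecaster working from the structures alone could see which atoms are joined and which bonds change, and it could see no computed quantity of any kind. The reaction as drawn is `Fc1ccc(/[N:4]=[CH:2]/[CH:3]=[CH:9]\[CH3:6])cc1>>Fc1ccc([NH:4]/[CH:2]=[CH:3]\[CH:9]=[CH2:6])cc1`. The step drawn here, read from left to right, is a [1,5] sigmatropic shift of hydrogen from a methyl group, cis to the imine carbon and facing the lone pair of nitrogen, to the nitrogen of a 1-azadiene, giving a dienamine. The chain of reacting atoms runs C6, C9, C3, C2, N4, and a fluorophenyl ring is attached to N4. In the reactant H6 is bonded to C6, and in the product it is bonded to N4, so H6-C6 breaks and H6-N4 forms. The drawn double bonds move along the chain in the same step: C2-N4 drops to a single bond, C3-C2 rises to a double bond, C9-C3 drops to a single bond and C6-C9 rises to a double bond. The fluorine stands on the ring, across from the nitrogen. That much is available to anybody who reads the two drawings. Energies, distances at the saddle point and the distribution of charge are absent from them.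

The forecaster reasoned that H6 would bridge the two ends of the chain in a single concerted shift. It reasoned that the barrier should be governed by a carbon-hydrogen bond that must be largely broken during that shift. The forecaster thought that nitrogen should be a somewhat better acceptor of hydrogen than a carbon end, and that this should ease the barrier a little. It assumed that the aryl group on nitrogen would spread out the developing enamine character. The fluorine was thought to be too remote to matter much. The forecaster concluded that one figure for the barrier could be named from these considerations. The forecaster expected the step to be mildly endothermic, and it thought that this should push the transition state slightly toward the product side. It reasoned that the concerted geometry should still keep the transition state near the middle, and it expected both partial bonds to be stretched to comparable extents. The forecaster expected the partial bond to nitrogen to be the shorter of the two, since nitrogen's equilibrium bond length should be smaller.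

The calculation now takes over, and the energy comes in with its conventions. Here the level is ωB97M-V/def2-TZVP//B3LYP-D3(BJ)/def2-SVP in the gas phase, energies are told in electronic energy and a barrier is measured from the reactant at its lowest located minimum, save where something else is named. The path from reactant to product crosses a transition state with a single imaginary frequency of 1842i cm-1. H6-N4 makes up 53% of the stretching of the two forming and breaking bonds in the imaginary mode, and H6-C6 makes up 47% of the stretching of the two forming and breaking bonds in the imaginary mode. The climb to that saddle point comes out as a 31.0 kcal/mol barrier in electronic energy above the reactant at its lowest located minimum at ωB97M-V/def2-TZVP//B3LYP-D3(BJ)/def2-SVP in the gas phase. The blind forecast of 34.0 kcal/mol for the barrier in electronic energy above the reactant at its lowest located minimum at ωB97M-V/def2-TZVP//B3LYP-D3(BJ)/def2-SVP in the gas phase proved 3.0 kcal/mol too high.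

The next question is the geometry of the hydrogen in transit. For the bond that breaks, the optimised structures give an H6-C6 distance of 1.10 Å at the reactant end of the path and an H6-C6 distance of 1.39 Å at the transition state. The forecast of 1.38 Å for H6-C6 proved 0.01 Å too short, which counts as a hit. For the bond that forms, the path ends at an H6-N4 distance of 1.01 Å at the product end of the path, and the saddle point has an H6-N4 distance of 1.34 Å at the transition state. The forecast of 1.32 Å for H6-N4 proved 0.02 Å too short, which counts as a hit.

The remaining questions concern the electronic structure. By bond order is meant the Wiberg bond order in the IAO basis, by charge the IAO charge, at B3LYP-D3(BJ)/def2-SVP. On the migrating atom the calculation has H6 with a charge of 0.15 e at the reactant end of the path and H6 with a charge of 0.21 e at the transition state. At the carbon end of the chain stand C6 with a charge of -0.39 e at the reactant end of the path and C6 with a charge of -0.45 e at the transition state. At the nitrogen end stand N4 with a charge of -0.27 e at the reactant end of the path and N4 with a charge of -0.24 e at the transition state. The saddle point carries an H6-N4 bond order of 0.43 and an H6-C6 bond order of 0.45. Along the chain stand a C6-C9 bond order of 1.36 and a C3-C2 bond order of 1.35. The remaining chain bonds stand at a C9-C3 bond order of 1.48 and a C2-N4 bond order of 1.49. Along the path the bonds change in one stage.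

The last matter is the position of the saddle point on the path. H6-N4 has covered 49% of the way to its product bond order at the transition state, and H6-C6 has covered 52% of the way to its product bond order. The two forming and breaking bonds have made 51% of their change in bond order on average. H6-C6 and H6-N4 are about equally far along at the transition state. The blind forecast that the transition state would be central holds: the transition state is central.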